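On the diene as drawn, `[CH2:6]=[C:9](C)[C:3](=[CH2:8])F`, the substituents stand on the two inner carbons: C3 bears a fluorine atom and C9 a methyl group. The two outer carbons, C8 and C6, are methylene ends that carry hydrogen and nothing else. C8 is double-bonded to the fluorinated C3, and C6 to the methylated C9. C3 and C9 are joined by a single bond, so the four carbons form one chain with a double bond at each end. The partner is acetaldehyde, `C[CH:4]=[O:2]`: its carbonyl carbon C4 carries a methyl group and a hydrogen, and its carbonyl oxygen O2 carries no further group. With their labels, the two reactants read `C[C:9](=[CH2:6])[C:3](F)=[CH2:8]` and `C[CH:4]=[O:2]`.

The reaction joins the two ends of the chain to the two ends of the carbonyl group. The new bond C8-C4 forms between the methylene end beside the fluorine-bearing carbon and the carbonyl carbon, and the new bond C6-O2 forms between the methylene end beside the methyl-bearing carbon and the carbonyl oxygen. Inside the chain, C3-C9 rises to a double bond, C8-C3 drops to a single bond and C9-C6 drops to a single bond. In the aldehyde, C4-O2 drops to a single bond.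

The product is `CC1=C(F)C[C@H](C)OC1`, a six-membered ring of five carbon atoms and one oxygen atom. With its labels it reads `C[C:9]1=[C:3](F)[CH2:8][C@H:4](C)[O:2][CH2:6]1`, and the ring runs O2, C6, C9, C3, C8, C4 and back to O2. The fluorine atom stays on C3 and the methyl group on C9, so the two substituents now sit side by side on the carbons of the ring's one double bond. C6 and C8 are ring methylene groups, C6 bonded to the ring oxygen and C8 lying between C3 and C4. C4 keeps its methyl group and its hydrogen, is bonded to O2, and is drawn as a stereocentre.

34 reactions that we have computed ourselves make up a card of this reaction's class: each, as drawn, a hetero-Diels-Alder reaction of a diene with a heterodienophile, each with a path that joins its two ends; all of them are computed here along the path that takes the endo approach, form pairings other than those of a cyclopentadiene, a furan, butadiene, a 1-substituted open-chain diene or a 2-substituted open-chain diene with an aliphatic aldehyde, and have 7 to 9 non-hydrogen atoms in all. A barrier counts from the separated molecules; all energies are electronic, at ωB97M-V/def2-TZVP//B3LYP-D3(BJ)/def2-SVP in the gas phase. From 11.8 kcal/mol to 19.4 kcal/mol run the middle eight tenths of the card's barriers; the median of all is 13.6 kcal/mol. The card's test on itself: each member is left out in turn and given the median of the others; the mean absolute error is 2.8 kcal/mol, and 59% of the estimates lie within two kcal/mol. Made without this reaction, the estimate is 13.5 kcal/mol. The calculation gives a barrier of 26.0 kcal/mol. This barrier lies over the upper end of the span in which eight of ten of the card's barriers lie. The estimate missed by 12.5 kcal/mol, too low; that is larger than the card's mean error of 2.8 kcal/mol. At the saddle point, for C8-C4 the card's middle eight tenths run from 1.66 Å to 1.97 Å, the card's estimate is 1.93 Å, the calculated length 2.01 Å; for C6-O2 the card's middle eight tenths run from 2.06 Å to 2.64 Å, the card's estimate is 2.57 Å, the calculated length 2.05 Å. Judged by how far the bond changes have come, the transition state is central.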